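In `C/[CH:5]=[S+:7]/[O-:6].CC(C)C(=O)[CH:9]=[CH2:4]>>CC(C)C(=O)[C@H:9]1[C@@H:5](C)[S:7][O:6][CH2:4]1`, a methyl group sits on C5 of the sulfine, and S7 next to it carries O6. The second molecule has an isopropyl ketone on C9, while C4 is a methylene end.

The step drawn here, read from left to right, is a 1,3-dipolar cycloaddition of a sulfine (a thiocarbonyl oxide) to an alkene.

C5-C9 forms and O6-C4 forms. C5-S7 drops to a single bond, and C9-C4 drops to a single bond. The drawn product has a ring of five atoms: C5, C9, C4, O6 and S7. The transition state is endo, with the ketone's carbonyl group s-trans to the reacting C9-C4 double bond.

What might such a step cost, judged from the structures alone? The forecaster reasoned that the ketone would withdraw from the double bond and make C4 the most electrophilic site. The forecaster pictured the negatively charged O6 as the nucleophilic end. Sulfines would not be strongly stabilized dipoles, yet a charge-matched approach should ease the climb. The forecaster reasoned that two pi bonds would be traded for two new sigma bonds. The forecaster judged the carbon-sulfur pi bond weak and easily given up, so it expected a step clearly downhill. The step should still release less than a cycloaddition forming two strong carbon bonds.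

How high is the saddle point?

Unless something else is named, an energy here is an electronic energy at ωB97M-V/def2-TZVP on geometries from B3LYP-D3(BJ)/def2-SVP in the gas phase, and a barrier is counted from the separated molecules.

The calculation finds a barrier of 14.9 kcal/mol in electronic energy above the separated molecules at ωB97M-V/def2-TZVP//B3LYP-D3(BJ)/def2-SVP in the gas phase.

The blind forecast of 17.0 kcal/mol for the barrier in electronic energy above the separated molecules at ωB97M-V/def2-TZVP//B3LYP-D3(BJ)/def2-SVP in the gas phase lies 2.1 kcal/mol over the calculated value.

What becomes of this number in the other kinds of energy? Zero-point energy is the energy of vibration that a molecule keeps even in its lowest state. With it included, the climb comes out as a barrier of 16.8 kcal/mol in electronic energy with zero-point energy above the separated molecules at ωB97M-V/def2-TZVP//B3LYP-D3(BJ)/def2-SVP in the gas phase. Next in line stands a barrier of 15.9 kcal/mol in enthalpy above the separated molecules at ωB97M-V/def2-TZVP//B3LYP-D3(BJ)/def2-SVP in the gas phase. Then comes a barrier of 30.1 kcal/mol in free energy (harmonic, 1 atm) above the separated molecules at ωB97M-V/def2-TZVP//B3LYP-D3(BJ)/def2-SVP in the gas phase. Treating the low modes separately yields a barrier of 30.6 kcal/mol in free energy (low modes after Grimme, 1 atm) above the separated molecules at ωB97M-V/def2-TZVP//B3LYP-D3(BJ)/def2-SVP in the gas phase. The other standard state brings a barrier of 28.2 kcal/mol in free energy (harmonic, 1 M) above the separated molecules at ωB97M-V/def2-TZVP//B3LYP-D3(BJ)/def2-SVP in the gas phase. The same switch, with the low modes treated as before, brings a barrier of 28.7 kcal/mol in free energy (low modes after Grimme, 1 M) above the separated molecules at ωB97M-V/def2-TZVP//B3LYP-D3(BJ)/def2-SVP in the gas phase.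

Where does the count start? The separated molecules are one zero. A second zero places the saddle point at a barrier of 21.6 kcal/mol in electronic energy above the complex of the two partners at ωB97M-V/def2-TZVP//B3LYP-D3(BJ)/def2-SVP in the gas phase. The free-energy view from the same zero is a barrier of 25.4 kcal/mol in free energy (harmonic, 1 atm) above the complex of the two partners at ωB97M-V/def2-TZVP//B3LYP-D3(BJ)/def2-SVP in the gas phase.

Where does the step lead?

The path has a reaction energy in electronic energy between the minima at the two ends of the path at ωB97M-V/def2-TZVP//B3LYP-D3(BJ)/def2-SVP in the gas phase that comes to -24.3 kcal/mol.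

The calculation also holds a reaction energy in electronic energy between the minima at the two ends of the path at B3LYP-D3(BJ)/def2-SVP in the gas phase that comes to -28.7 kcal/mol.

The step shows a reaction energy in electronic energy between the separate, relaxed molecules of the two sides at ωB97M-V/def2-TZVP//B3LYP-D3(BJ)/def2-SVP in the gas phase that comes to -33.5 kcal/mol.

The blind forecast of -27.0 kcal/mol for the reaction energy in electronic energy between the separate, relaxed molecules of the two sides at ωB97M-V/def2-TZVP//B3LYP-D3(BJ)/def2-SVP in the gas phase lies 6.5 kcal/mol over the calculated value.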